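A methoxy group sits on each of the two ring carbons of `COc1nnc(OC)nn1`, and a methyl group sits on the nitrogen of `[C-]#[N+]C`. The step as drawn, with labels on the reacting atoms, runs `C[N+:11]#[C-:3].CO[c:4]1[n:8][n:5][c:6](OC)[n:2][n:1]1>>CO[C@:4]12/[C:3](=[N:11]\C)[C@:6](OC)([N:5]=[N:8]1)[N:2]=[N:1]2`. The step drawn here, read from left to right, is a [4+1] cycloaddition of an isocyanide to a 1,2,4,5-tetrazine.

The ring of the tetrazine is six-membered, with two carbons and four nitrogens. Its carbons are C4 and C6, across the ring from each other, and each has two ring nitrogens as neighbours: N1 and N8 at C4, N2 and N5 at C6. The methoxy group is the one substituent at each of these two carbons. On the isocyanide the reacting atom is C3, the terminal carbon. It carries the formal negative charge and has N11 as its one neighbour, joined to it by a triple bond; N11 carries the formal positive charge and the methyl group.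

Two bonds form, C3-C4 and C3-C6, so C3 ends up attached to both ring carbons. In the product, C4 and C6 each bear a methoxy group, C3 and two nitrogens. C4-N1, C4-N8, N2-C6 and C6-N5 are drawn there as single bonds, N1-N2 and N5-N8 as double bonds, and C3-N11 as a double bond. C3 and the two nitrogen pairs thus bridge C4 and C6. Two matters stay open in the drawing: where on the path the transition state lies, and in what order the two new bonds change.

Energies are given in electronic energy at B3LYP-D3(BJ)/def2-SVP in the gas phase, unless something else is named, and a barrier is counted from the complex of the two partners. The bond orders are of Wiberg's kind, in the IAO basis. The atoms to watch are C3, C4 and C6. 26% into the stretch of the path in which the bonds change, the electronic energy at B3LYP-D3(BJ)/def2-SVP in the gas phase stands at 18.9 kcal/mol above the complex of the two partners; C3-C4 is 2.27 Å long (bond order 0.15), C3-C6 is 2.28 Å long (0.15).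

Where does the transition state lie? The transition state lies at 47% of the stretch of the path in which the bonds change. The saddle point carries a barrier of 26.8 kcal/mol in electronic energy above the complex of the two partners at B3LYP-D3(BJ)/def2-SVP in the gas phase, set beside a barrier of 28.2 kcal/mol in electronic energy above the complex of the two partners at ωB97M-V/def2-TZVP//B3LYP-D3(BJ)/def2-SVP in the gas phase. How far have the bond changes come there? Judged by how far the bond changes have come at the transition state, 53% on average (under 40% early, over 60% late), the transition state is central; the per cent of the stretch says where it lies on the way, which is another measure.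

Do C3-C4 and C3-C6 change together, or one after the other? Along the path C3-C4 and C3-C6 change together. C3-C4 and C3-C6 are about equally far along at the transition state. Along the path the bonds change in one stage.

C3, C4 and C6 are again the atoms to read. 99% into the stretch of the path in which the bonds change, the electronic energy at B3LYP-D3(BJ)/def2-SVP in the gas phase stands at 16.6 kcal/mol above the complex of the two partners; C3-C4 is 1.58 Å long (bond order 0.81), C3-C6 is 1.62 Å long (0.79). The point at 99% of that stretch is not the path's end: its energy stands 4.3 kcal/mol above the minimum at the product end of the path. For the step as a whole the calculation gives a 12.3 kcal/mol reaction energy in electronic energy between the minima at the two ends of the path at B3LYP-D3(BJ)/def2-SVP in the gas phase.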